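Which bonds have to be made and broken in `CC(=O)[N-:6][N+:9](C)=[CH2:5].C/[CH:3]=[CH:4]/C#N>>CC(=O)[N:6]1[N:9](C)[CH2:5][C@@H:3](C)[C@@H:4]1C#N`, and what is the barrier of this step? The step drawn here, read from left to right, is a 1,3-dipolar cycloaddition of an azomethine imine to an alkene. Two bonds have to be made, C5-C3 and N6-C4. In the same step C5-N9 drops to a single bond, and C3-C4 drops to a single bond. The azomethine imine is an open chain of three atoms, C5, N9 and N6. C5 is a methylene end, joined by a double bond to N9. N9 carries the formal positive charge and a methyl group. N6, bonded to N9, carries the formal negative charge and an acetyl group. The alkene is drawn trans: C3 bears a methyl group and one hydrogen, and C4 bears a cyano group and one hydrogen. The product `CC(=O)[N:6]1[C@@H:4](C#N)[C@H:3](C)[CH2:5][N:9]1C` is a neutral five-membered ring of N6, N9, C5, C3 and C4, with stereocentres at C3 and C4. One level throughout, B3LYP-D3(BJ)/def2-SVP, gas phase, geometries and harmonic frequencies included; in this class two molecules meet at the saddle point; each barrier is taken from the separated molecules. This step's numbers are for its exo transition state. No vibration is ever at rest; what all of them keep at absolute zero is the zero-point energy, and its change enters the barrier. For this step the calculation gives 6.0 kcal/mol in electronic energy and 7.4 kcal/mol with zero-point energy: its correction is +1.4 kcal/mol. 101 steps counted for the class: a median correction of +1.5 kcal/mol, four in five between +1.2 kcal/mol and +1.7 kcal/mol; this step's correction lies inside that range. The rule to carry over: electronic barrier plus 1.5 kcal/mol gives the barrier with zero-point energy, within 0.3 kcal/mol for at least four in five counted steps. Tried on this step: 6.0 kcal/mol and 1.5 kcal/mol add up to 7.5 kcal/mol; the calculation gives 7.4 kcal/mol: 0.1 kcal/mol off, inside the margin.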